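`O=c1o[cH:6][cH:9][c:5](C(F)(F)F)[cH:7]1.C[C:2]#[C:8]C`

You need two new bonds, C7-C2 and C6-C8, and this reaction makes them: `O=c1o[cH:6][cH:9][c:5](C(F)(F)F)[cH:7]1.C[C:2]#[C:8]C>>C[C:2]1=[C:8](C)[C@@H:6]2OC(=O)[C@H:7]1[C:5](C(F)(F)F)=[CH:9]2`. The step drawn here, read from left to right, is a Diels-Alder reaction of a 2-pyrone with an alkyne.

What are the two molecules? The one on the left, `O=c1[cH:7][c:5](C(F)(F)F)[cH:9][cH:6]o1`, is a six-membered ring of five carbons and one oxygen, with a carbonyl oxygen on the unlabelled ring carbon. Go round the ring with me: ring oxygen, C6, C9, C5, C7, and back to the carbonyl carbon. C6, C9 and C7 each carry one hydrogen, and C5 carries the trifluoromethyl group. The other molecule, `C[C:2]#[C:8]C`, is a chain of four carbons: a triple bond between C2 and C8, and one methyl group on each of those two atoms.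

Which atoms meet? The alkyne carbons bond to the two ends of the stretch C6, C9, C5, C7: C2 goes to C7, which stands next to the carbonyl carbon, and C8 goes to C6, which stands next to the ring oxygen.

What else has to change? Draw the ring with localised bonds: C7-C5 and C9-C6 are double, and C5-C9 is single. Then C7-C5 drops to a single bond, C9-C6 drops to a single bond, and C5-C9 rises to a double bond. In the alkyne, C2-C8 drops to a double bond. And what has to be broken? As drawn, no bond breaks in this step.

What is new in the product, `C[C:2]1=[C:8](C)[C@H:6]2[CH:9]=[C:5](C(F)(F)F)[C@@H:7]1C(=O)O2`? It has a six-membered ring of carbons alone, running C7, C2, C8, C6, C9, C5. C6 now bears its hydrogen, the ring oxygen, C8 and C9; C7 bears its hydrogen, the carbonyl carbon, C2 and C5. The oxygen and the carbonyl carbon form a bridge between C6 and C7.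

Counted from the separated molecules; in this class two molecules meet at the saddle point; all at B3LYP-D3(BJ)/def2-SVP, geometries and harmonic frequencies too, as ideal gases at 298.15 K and 1 atm each. From electronic to Gibbs free energy a barrier adds three changes: zero-point energy, thermal enthalpy, and entropy times minus the temperature. The barrier goes from 18.6 kcal/mol in electronic energy to 32.9 kcal/mol in free energy: by +14.3 kcal/mol. By itself the entropy term is +13.8 kcal/mol: two molecules that moved freely are one unit at the saddle point, and that motion is now vibration. Over 157 counted reactions of the class: a median of +13.5 kcal/mol, +12.4 kcal/mol to +14.8 kcal/mol for four in five; here it lies inside that range. A margin of 1.3 kcal/mol around the electronic barrier plus 13.5 kcal/mol took in at least four in five of these reactions: keep it for a further reaction. Here: 32.1 kcal/mol by the sum, 32.9 kcal/mol by the calculation: 0.8 kcal/mol apart, inside the margin.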